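`C[C:8](=[O:6])/[CH:9]=[CH:4]/C(F)(F)F.C1C[CH:2]=[CH:7]C1`

Start with what is drawn. C4 carries a trifluoromethyl group. C8 carries a methyl group and the carbonyl oxygen O6. C9 links C8 to C4 and bears one hydrogen. C2 and C7 are the alkene carbons of a five-membered ring. Each of them is joined to a ring methylene. Here is the whole step: `C[C:8](=[O:6])/[CH:9]=[CH:4]/C(F)(F)F.C1C[CH:2]=[CH:7]C1>>C[C:8]1=[CH:9][C@H:4](C(F)(F)F)[C@@H:2]2CCC[C@@H:7]2[O:6]1`.

As drawn, from left to right, this step is a hetero-Diels-Alder reaction of a heterodiene with an alkene.

Now the bonds. C4-C2 forms. O6-C7 forms. C4-C9 drops to a single bond. C8-O6 drops to a single bond. C2-C7 drops to a single bond. C9-C8 rises to a double bond. The reacting atoms form a ring of six atoms at the transition state, in the endo shape.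

What would one expect from these structures alone? The forecaster reasoned that the trifluoromethyl group would drain electron density from the oxadiene. It judged that C4 should be the most electrophilic site. It argued that the main orbital contact should run between C4 and C2, so C4-C2 should change before O6-C7. The forecaster thought that the oxygen end would be the less reactive terminus. The forecaster reasoned that no zwitterion should become a separate minimum, so the path should run in one stage. The forecaster thought that simple alkenes would add sluggishly to enones, and it inferred a figure for the barrier from that. The forecaster pictured C4-C2 advanced and the carbon-oxygen bond still long at the saddle point, so the transition state should sit central on the path.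

I turn to the calculation. The level is B3LYP-D3(BJ)/def2-SVP in the gas phase, the energies are given in electronic energy and a barrier is counted from the complex of the two partners, unless something else is named. By bond order is meant the Wiberg bond order in the IAO basis, by charge the IAO charge.

I go along the path from the reactant end. My eye stays on C4-C2 and O6-C7. The point at 1% of the stretch of the path in which the bonds change has an electronic energy at B3LYP-D3(BJ)/def2-SVP in the gas phase of 8.4 kcal/mol above the complex of the two partners, with 2.58 Å for C4-C2 (bond order 0.07), 2.59 Å for O6-C7 (0.04).

Where does the transition state lie? The transition state lies at 47% of the stretch of the path in which the bonds change.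

What does the climb to it cost? The calculation gives a 26.6 kcal/mol barrier at ωB97M-V/def2-TZVP//B3LYP-D3(BJ)/def2-SVP in the gas phase, in electronic energy, above the complex of the two partners. Beside it stands a 20.5 kcal/mol barrier at B3LYP-D3(BJ)/def2-SVP in the gas phase, in electronic energy, above the complex of the two partners. The blind forecast of 25.0 kcal/mol for the barrier in electronic energy above the complex of the two partners at B3LYP-D3(BJ)/def2-SVP in the gas phase was 4.5 kcal/mol too high.

C4-C2 is further along than O6-C7 at the transition state. As for its position, the blind forecast that the transition state would be central does not hold: the two forming bonds have made 38% of their change in bond order at the transition state, on average: by that measure (under 40% early, over 60% late) it is early; where it lies on the way, in per cent of the stretch, is another measure.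

Do C4-C2 and O6-C7 change together or one after the other? C4-C2 is half changed at 49% of the stretch of the path in which the bonds change. O6-C7 is half changed at 60% of that stretch. Regarding the sequence, the blind forecast that C4-C2 would change before O6-C7 along the path has the numbers leaning in its favour: they put C4-C2 ahead, though not by enough on every measure for a firm call.

How many stages does the path have? The forecast that the path would run in one stage holds: the path has a single stage.

I return to C4-C2 and O6-C7 on the far side of the saddle point. The point at 74% of the stretch of the path in which the bonds change has an electronic energy at B3LYP-D3(BJ)/def2-SVP in the gas phase of 6.2 kcal/mol above the complex of the two partners, with 1.73 Å for C4-C2 (bond order 0.85), 1.91 Å for O6-C7 (0.63). At 74% of that stretch the path is not yet at its end: the energy there lies 35.5 kcal/mol above the minimum at the product end of the path. The step comes out with a -29.3 kcal/mol reaction energy at B3LYP-D3(BJ)/def2-SVP in the gas phase, in electronic energy, between the minima at the two ends of the path.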